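The reaction as drawn, `O=C(C(F)(F)F)[C:5]#[N+:6][S-:3].CC[C:7](C1CC1)=[O:8]>>CC[C@:7]1(C2CC2)[C:5](C(=O)C(F)(F)F)=[N:6][S:3][O:8]1`, has a trifluoroacetyl group on C5, the carbon end of the triple bond to N6, and an ethyl and a cyclopropyl group on C7, the carbonyl carbon of the ketone. The step drawn here, read from left to right, is a 1,3-dipolar cycloaddition of a nitrile sulfide to a carbonyl group. This way round is one of two ways in which these two partners could add; calculation alone does not settle which way such partners take in an experiment. The nitrile sulfide offers a chain of three reacting atoms, C5, N6 and S3, with a formal positive charge on N6 and a formal negative charge on S3. S3 is terminal and has one bond in this molecule. The ketone contributes the two atoms C7 and O8, joined by a double bond. Two bonds form: C5-C7 joins the carbon end of the chain to the carbonyl carbon, and S3-O8 joins the sulfur end to the carbonyl oxygen. The C5-N6 bond, drawn triple in the nitrile sulfide, is drawn double in the product, and C7-O8 drops to a single bond. The product is neutral as drawn and carries no formal charges. It is a five-membered ring of C7, C5, N6, S3 and O8, and S3 has two bonds in it, one to N6 and one to O8. C7 carries four different groups in the product, namely the ethyl group, the cyclopropyl group, O8 and C5, and the product is drawn as one enantiomer, with a defined configuration at C7. A barrier is counted from the separated molecules; no structure was relaxed in a solvent model: each such model acts on the gas-phase geometries as they are; all barriers rest on electronic energies from B3LYP-D3(BJ)/def2-SVP. The barrier of this step is 14.9 kcal/mol in the gas phase, 17.7 kcal/mol in a conductor-like polarizable continuum model of acetonitrile, and the shift is +2.8 kcal/mol. Looking at all 49 counted steps of this class, the same change of medium shifts the barrier by +3.8 kcal/mol in the median, and by +2.1 kcal/mol to +5.4 kcal/mol in eight of ten; this step, itself not counted, lies within that span; like most steps that carry a note of their own, this step was left out of the count. For a further step that belongs to this class, add 3.8 kcal/mol to the value in the gas phase, and the result estimates that step's barrier in the conductor-like model of acetonitrile, plus or minus 1.7 kcal/mol, the span's greatest distance from the median; the margin tells how well the one medium's barrier can stand in for the other's, nothing on the continuum model's accuracy. For the step at hand, 14.9 kcal/mol plus 3.8 kcal/mol gives 18.7 kcal/mol; the calculation in the conductor-like model of acetonitrile gives 17.7 kcal/mol; the gap, 1.0 kcal/mol, lies inside the margin; with nothing added the gap would be 2.8 kcal/mol.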